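What really separates the boat path from the chair path when `C=C(OC)OC/C=C/Br` rearranges?

Start with what the two paths share, and draw the molecule with its labels: `CO[C:6](=[CH2:2])[O:7][CH2:9]/[CH:1]=[CH:3]/Br`. C2 is the methylene end of the double bond to C6. C6 also carries the methoxy group and O7, O7 is joined to C9, C9 is joined to C1, and C1 is double-bonded to C3, the carbon that bears the bromine. Walk along that chain, C2, C6, O7, C9, C1, C3, and you meet both of its ends. On each path those ends come together, and the reacting atoms form a ring of six atoms at the transition state.

The bond changes are identical on the two paths. C2-C3 forms and O7-C9 breaks. C6-O7 rises to a double bond, and C9-C1 rises to a double bond. C2-C6 drops to a single bond, and C1-C3 drops to a single bond.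

The fork lies in the shape of the transition state, boat or chair, and not in the product drawn for each: `[CH2:9]=[CH:1][C@@H:3](Br)[CH2:2][C:6](=[O:7])OC` on the boat path and `[CH2:9]=[CH:1][C@H:3](Br)[CH2:2][C:6](=[O:7])OC` on the chair path. These two products have the same atoms joined in the same order and differ in the configuration at C3. They are mirror images, and each path gives both equally.

That leaves several things open. How far apart are C2 and C3 at each transition state? How high does each barrier stand above the common reactant? And which of the two changing bonds, C2-C3 or O7-C9, has come further on each path?

Take the geometries now, with one convention for all talk of progress: by bond order is meant the Wiberg bond order in the IAO basis, at B3LYP-D3(BJ)/def2-SVP. The optimised boat structure has C2-C3 at 2.53 Å and O7-C9 at 1.89 Å at the boat transition state. In the calculation, the chair structure has C2-C3 at 2.43 Å and O7-C9 at 1.86 Å at the chair transition state. How far has each path gone on its way from reactant to product at that point? The transition state is early in both paths.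

Now the heights. Both paths start from the same reactant, `C=C(OC)OC/C=C/Br`. What follows is electronic energy at ωB97M-V/def2-TZVP on geometries from B3LYP-D3(BJ)/def2-SVP in the gas phase wherever nothing else is named, with each barrier counted from the reactant at its lowest located minimum. Set side by side, going from the boat path to the chair path lowers the barrier in electronic energy above the reactant at its lowest located minimum at ωB97M-V/def2-TZVP//B3LYP-D3(BJ)/def2-SVP in the gas phase by 2.8 kcal/mol, from 28.5 kcal/mol to 25.7 kcal/mol. On these numbers, the chair path is favoured over the boat path, of the paths computed. Where the two paths end, the reaction energy in electronic energy between the separate, relaxed molecules of the two sides at ωB97M-V/def2-TZVP//B3LYP-D3(BJ)/def2-SVP in the gas phase on the boat path, -37.6 kcal/mol, and that on the chair path, -37.6 kcal/mol, are about the same.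

Next, what separates the two transition states? Begin with the new bond. Comparing the two structures, C2-C3 at the boat transition state, 2.53 Å, is longer than that bond at the chair transition state, 2.43 Å.

Which of the two changing bonds has come further within each path? On the boat side, at the boat transition state, O7-C9 is further along than C2-C3. On the chair side, at the chair transition state, C2-C3 is less advanced than O7-C9. And how do the shares of change look, path against path? The two paths are about the same in the share of its change in bond order that C2-C3 has made and the share of its change in bond order that O7-C9 has made, all at the transition state.

One more look at the two barriers, now from the method that gave the geometries: the barrier in electronic energy above the reactant at its lowest located minimum at B3LYP-D3(BJ)/def2-SVP in the gas phase on the chair path, 20.9 kcal/mol, is lower than that on the boat path, 23.0 kcal/mol.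

Does the C2-C3 distance at the transition state go along with the barrier in this pair?

In this pair the lower barrier in electronic energy above the reactant at its lowest located minimum at ωB97M-V/def2-TZVP//B3LYP-D3(BJ)/def2-SVP in the gas phase goes with the shorter C2-C3 distance at the transition state.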